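At the reactant end of the path, before any bond has started to change, there are two separate molecules. The reaction as drawn is `Cl[C:2]1=[CH:13][CH2:11][CH2:3][CH:4]=[CH:9]1.[CH2:12]=[CH2:1]>>Cl[c:2]1[cH:13][cH:11][cH:3][cH:4][cH:9]1.[CH3:12][CH3:1]`. The step drawn here, read from left to right, is a transfer of two hydrogens from a dihydroarene to an alkene, drawn as one step.

What is each molecule at this end? The dihydroarene is a six-membered carbon ring with chlorine as its one substituent. Its ring atoms run C2, C13, C11, C3, C4, C9 and back to C2. Two ring bonds are double as drawn, C2-C13 and C4-C9, and the single bond C9-C2 joins them. C11 and C3 are the two saturated ring carbons, bonded to each other, and each carries two hydrogens. The alkene is ethene, with C12 double-bonded to C1 and two hydrogens on each carbon.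

Which bonds to hydrogen change? Of the two hydrogens on C11, H11 is the one that moves: H11-C11 breaks and H11-C12 forms. Of the two on C3, H3 is the one that moves: C3-H3 breaks and H3-C1 forms. Two bonds to hydrogen break, then, and two form. The other hydrogen on each of C11 and C3 stays in place.

What happens to the bonds between the carbons? C12-C1 drops to a single bond, and the alkene ends as ethane, `CC`. All six bonds of the ring change in order. C11-C3, C11-C13, C3-C4 and C9-C2 gain double-bond character, while C4-C9 and C2-C13 lose double-bond character. The ring ends as that of chlorobenzene, `Clc1ccccc1`.

What does the step bear at its reacting atoms? C11 and C3 carry hydrogen alone. Bonded to C11 stands C13, and bonded to C3 stands C4, each a ring carbon of a double bond with one hydrogen of its own. The chlorine sits on C2, a ring carbon of the other double bond's partner pair. Between C11 and C2 stands one ring atom, C13; between C3 and C2 stand two, C4 and C9. On the ethene, C12 and C1 bear hydrogen alone.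

A bond's progress is the share made of its change in Wiberg bond order from end to end of the path; the energies, electronic, in the gas phase, at B3LYP-D3(BJ)/def2-SVP, count from the complex of the two partners. The step has a barrier of 27.4 kcal/mol and a reaction energy of -43.1 kcal/mol. The saddle point in numbers: H11-C12 1.46 Å (bond order 0.38), H3-C1 1.47 Å (bond order 0.38), H11-C11 1.30 Å (bond order 0.55) and C3-H3 1.30 Å (bond order 0.55).

At the saddle point the four forming and breaking bonds have come 40% of their way on the mean; its class, 33 steps computed alike, has a median of 40%, with eight of ten from 39% to 41%: this step lies at that median. Up to a reaction energy of -39.0 kcal/mol, their median, these steps make up the more downhill half, with saddle points at a median of 40%; the other half at 41%: within a point of each other: in this class the two halves do not part; this step is of the more downhill half. Three classes computed alike, in the order of their median reaction energies, each with that median and with the median of how far the bonds have come at its saddle points: this step's class, 33 steps: -39.0 kcal/mol, 40%; a hetero-Diels-Alder reaction of a heterodiene with an alkene, 153 steps: -28.7 kcal/mol, 36%; a loss of dihydrogen from a cyclohexa-1,4-diene to an arene, 83 steps: -2.6 kcal/mol, 48%. In this step's class the bonds have come within one point of the class's median in eight of ten or more of the steps: so much to allow for on a next step of the class. On the same geometries the more reliable ωB97M-V/def2-TZVP gives this step a barrier of 36.9 kcal/mol.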